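The forecaster thought of a group transfer on seeing `CC(=C\O)/[CH:6]=[N:7]/C.O=[CH2:8]>>C/C(=C\O)[CH2:6][N:7](C)[CH:8]=O`. Partner A is `[CH2:8]=O`, which bears C8 and H8, and partner B is `C/[N:7]=[CH:6]/C(C)=C/O`, which bears C6 and N7. In partner B, C6 is double-bonded to N7, and N7 carries a methyl group. C6 is also joined to a carbon that bears a second methyl group and a double bond to a carbon with a hydroxyl group. Partner A is a carbonyl compound, with C8 bonded to oxygen and to two hydrogens, one of them H8. In the product the former H8 stands on C6, which is now a methylene group. C8 stands on N7 and keeps its oxygen as a formyl group. So C6-H8 and N7-C8 form, C8-H8 breaks, and C6-N7 drops to a single bond. The reacting atoms C6, N7, C8 and H8 form a ring of four atoms at the transition state.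

The forecaster pictured N7 attacking C8 as a nucleophile, with H8 moving across to C6 as a hydride. The forecaster reasoned that formaldehyde would be an easy target for N7. The enol carbon on C6 should help N7 attack and should also make C6 less eager for the hydride. The forecaster reasoned that electron density pushed into C8 would be relayed through the breaking C8-H8 into C6. The forecaster judged that the main cost would be the four-centre geometry, where the hydrogen would have to bridge two carbons. The forecaster guessed the height of the barrier above the complex from that cost. The forecaster reasoned that N7-C8 would drive the hydride shift, and that bond should still be long at the transition state. C8-H8 should be stretched moderately at that point. The forecaster concluded that the transition state would be central.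

Now to the calculation, and to the energy of the step. What follows is electronic energy at M06-2X/def2-TZVP on geometries from B3LYP-D3(BJ)/def2-SVP in the gas phase wherever nothing else is named, with each barrier counted from the complex of the two partners. Across the whole step the calculation has a -34.5 kcal/mol reaction energy in electronic energy between the minima at the two ends of the path at M06-2X/def2-TZVP//B3LYP-D3(BJ)/def2-SVP in the gas phase. The price of bending the partners into shape comes next: the electronic distortion energy of partner A at B3LYP-D3(BJ)/def2-SVP in the gas phase, 33.5 kcal/mol, is larger than that of partner B, 15.3 kcal/mol. For the climb from the complex, the calculation offers a barrier of 43.8 kcal/mol in electronic energy above the complex of the two partners at B3LYP-D3(BJ)/def2-SVP in the gas phase. The 33.5 kcal/mol of electronic energy to distort partner A, the 15.3 kcal/mol of electronic energy to distort partner B and the electronic interaction energy of -8.3 kcal/mol between them add up to the barrier of 40.5 kcal/mol in electronic energy above the separated molecules at B3LYP-D3(BJ)/def2-SVP in the gas phase. Keep basis-set superposition in mind: with a double-zeta basis, partners that sit close use each other's basis functions, so the complex and the saddle point both come out a few kcal/mol too low relative to the separated molecules.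

The saddle point itself carries a single imaginary frequency of 1082i cm-1. As for the motion across it, C6-H8 makes up 58% of the stretching of the three forming and breaking bonds in the imaginary mode, and C8-H8 makes up 39% of the stretching of the three forming and breaking bonds in the imaginary mode. N7-C8 makes up 3% of the stretching of the three forming and breaking bonds in the imaginary mode. Along the reaction coordinate, along the path C8-H8 and C6-H8 change together.

The height of the saddle point comes back now, with a barrier of 46.9 kcal/mol in electronic energy above the complex of the two partners at ωB97M-V/def2-TZVP//B3LYP-D3(BJ)/def2-SVP in the gas phase. Beside it stands a barrier of 46.7 kcal/mol in electronic energy above the complex of the two partners at M06-2X/def2-TZVP//B3LYP-D3(BJ)/def2-SVP in the gas phase. The blind forecast of 32.0 kcal/mol for the barrier in electronic energy above the complex of the two partners at M06-2X/def2-TZVP//B3LYP-D3(BJ)/def2-SVP in the gas phase came out 14.7 kcal/mol too low.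

Now the geometry, beginning with the bond that breaks. Formaldehyde starts with C8-H8 at 1.12 Å at the reactant end of the path, and the optimised saddle point has C8-H8 at 1.30 Å at the transition state. The forecast of 1.35 Å for C8-H8 came out 0.05 Å too long, which counts as a hit. The new bond to nitrogen comes to N7-C8 at 1.37 Å at the product end of the path in the product, and the saddle point has N7-C8 at 1.61 Å at the transition state. On this bond, the forecast of 1.70 Å for N7-C8 came out 0.09 Å too long, which counts as a hit. For the new bond to hydrogen, the product has C6-H8 at 1.11 Å at the product end of the path, and the saddle point has C6-H8 at 1.69 Å at the transition state.

The lengths leave open how far each bond has travelled, and bond orders speak to that. For these numbers, the charges are IAO charges and the bond orders are of Wiberg's kind, in the IAO basis, at B3LYP-D3(BJ)/def2-SVP. The saddle point has N7-C8 with a bond order of 0.73 at the transition state, C8-H8 with a bond order of 0.57 and C6-H8 with a bond order of 0.23. Charge moves between the molecules as well: partner A has taken up 0.16 e of charge at the transition state, and partner B has given up 0.16 e of charge at the transition state. Measured from end to end of the path, N7-C8 has made 57% of its change in bond order at the transition state, and C8-H8 has made 37% of its change in bond order. C6-H8 has made 25% of its change in bond order, and on average the three forming and breaking bonds stand at 40% of their change in bond order. As to where the saddle point stands on the path, the blind forecast that the transition state would be central does not hold: the transition state is early.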